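The forecaster saw the structures and the bonds that change, and none of the calculation's numbers. The reaction as drawn is `C(=O)(/C=C/c1c[n:1]c2c(c1)c(c(C(NCc1c(cc(F)cc1)F)=O)c(n2O)=O)N)N(C)C.[CH3:3][Br:6]>>C(N(C)C)(/C=C/c1cc2c([n+:1](c1)[CH3:3])n(c(=O)c(c2N)C(=O)NCc1c(cc(F)cc1)F)O)=O.[Br-:6]`. In kind, the step is an SN2 attack on an alkyl halide by the ring nitrogen of a pyridine-type heteroarene. The substrate is built from two fused six-membered rings, each holding one nitrogen. The ring that holds N1 carries the arm with the dimethylamide group. The other ring carries an amino group, a ring carbonyl, an amide side chain ending in a difluorophenyl group, and a hydroxy group on its ring nitrogen. N1 is neutral in the substrate; in the product it bears C3 and a formal positive charge, and Br6 is a bromide ion.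

The forecaster reasoned that two neutral molecules would give a charge-separated pair with nothing around them to carry the charge. It expected the amino group and the large conjugated framework to help, by making N1 a reasonable donor and by spreading positive charge. The forecaster thought that attack would have to give up or distort a contact between the hydroxy group and the N1 lone pair. It concluded that the barrier should come from the balance of this help and this cost. It expected C3-Br6 to be well stretched because the pair must separate charge. It also expected N1-C3 to stay clearly longer than the final bond and to be slightly lengthened by the nearby oxygen.

Behind the energies and geometries stands OrbMol v2 (a neural network potential). Numbers mean gas-phase electronic energy, counted from the separated molecules, where nothing else is named. GFN2-xTB supplied the Wiberg bond orders and the charges.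

How high is the step? The computation gives a barrier of 34.8 kcal/mol. The blind forecast of 23.0 kcal/mol for the barrier came out 11.8 kcal/mol too low. The path was followed from one starting conformer.

Next comes the geometry of the attack. Attack at C3 comes with N1-C3-Br6 at 174° at the saddle point. The two changing bonds carry an N1-C3 bond order of 0.49 in the transition state and a C3-Br6 bond order of 0.42. On the charges, the substrate has given up charge at the transition state, and the bromomethane has taken up charge at the saddle point.

Now the distances, with the breaking bond taken up first. The bromomethane side shows C3-Br6 measuring 1.94 Å in the path's first minimum, beside C3-Br6 measuring 2.57 Å in the transition structure. The guess of 2.45 Å for C3-Br6 was 0.12 Å too short.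

For N1-C3 the calculation sets an N1-C3 distance of 1.50 Å at the product end of the path beside N1-C3 at 1.87 Å at the saddle point. The forecast of 2.03 Å for N1-C3 proved 0.16 Å too long. The potential approximates ωB97M-V/def2-TZVPD.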